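`C[C:6](=[CH2:9])[CH-:1][N+:7](c1ccc(C#N)cc1)=[CH2:4]>>C[C:6]1=[CH:1][N:7](c2ccc(C#N)cc2)[CH2:4][CH2:9]1`

`COc1ccccc1[N+:7]([CH-:1][C:6](C)=[CH2:9])=[CH2:4]>>COc1ccccc1[N:7]1[CH:1]=[C:6](C)[CH2:9][CH2:4]1`

The pair shown is made of two reactions of a single class: each time, from left to right as drawn, a 1,5-electrocyclisation of a C-vinyl azomethine ylide.

The 4-cyanophenyl member and the 2-methoxyphenyl member share one open chain of reacting atoms on the left-hand side and one ring skeleton on the right-hand side. On the left, the methylene carbon C9 is double-bonded to C6, which carries a methyl group and is joined to C1. C1 bears one hydrogen and the formal negative charge; it is bonded to N7, which bears the formal positive charge and is double-bonded to the methylene carbon C4. The right-hand side of each reaction is a five-membered ring containing one nitrogen atom, with no formal charges. The new bond C4-C9 closes this ring. C1-C6 rises to a double bond, while N7-C4 and C6-C9 each drop to a single bond. The one group that is changed is the aryl group, which sits directly on N7, an atom whose bonds change, on both sides of each reaction. In the 4-cyanophenyl member, the cyano group stands para to the ring carbon bonded to N7, three ring bonds away from it; in the 2-methoxyphenyl member, the methoxy group stands ortho to that carbon, on the neighbouring ring position.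

Neither the kind of energy nor the medium changes: each number is an electronic reaction energy in the gas phase; which member has the lower, that is the more negative, reaction energy is said only for differences above 1.0 kcal/mol; structures are not part of the comparison: reactants and products are those optimised at B3LYP-D3(BJ)/def2-SVP for both levels; either member's reaction energy is a difference between the reactant and the product, each at its lowest located minimum: right-hand side less left-hand side. The 4-cyanophenyl member has a reaction energy of -49.8 kcal/mol at B3LYP/def2-SVP, the 2-methoxyphenyl member one of -44.4 kcal/mol; the 4-cyanophenyl member's reaction energy is the lower of the two, by 5.4 kcal/mol. At B3LYP-D3(BJ)/def2-SVP the 4-cyanophenyl member shows a reaction energy of -49.7 kcal/mol, the 2-methoxyphenyl member one of -44.4 kcal/mol; the 4-cyanophenyl member's reaction energy is the lower of the two, by 5.3 kcal/mol. On paper, the 2-methoxyphenyl member's reaction forwards and the 4-cyanophenyl member's backwards add up to an exchange, whose energy is the 2-methoxyphenyl member's reaction energy less the 4-cyanophenyl member's. As the level changes, the 4-cyanophenyl member's reaction energy shifts by +0.1 kcal/mol, the 2-methoxyphenyl member's by 0.0 kcal/mol; with its sign, the difference is +5.4 kcal/mol before and +5.3 kcal/mol after the change, 0.1 kcal/mol apart. The count for this class covers 154 pairs built from 112 reactions: this change of level shifts a reaction energy by 0.6 kcal/mol and the difference within a pair by 0.2 kcal/mol, median sizes; in eight pairs out of ten the difference changes by at most 0.8 kcal/mol; a lower member can be named at B3LYP/def2-SVP in 129 pairs: at B3LYP-D3(BJ)/def2-SVP the same member is lower in 126, the other in none, and the call is too close in 3; this pair is one of the pairs counted for the class. Looking ahead to the next pair of this class, the difference at B3LYP/def2-SVP serves as the estimate at B3LYP-D3(BJ)/def2-SVP, to within 0.8 kcal/mol eight times out of ten; the ranking is kept in 126 of 129 ranked pairs; one reaction energy alone shifts by 0.6 kcal/mol in the median, at least double the 0.2 kcal/mol of a difference; the counts compare one setting with the other and give no verdict on either level. This pair's own difference changes by 0.1 kcal/mol between the two settings, within the rule's 0.8 kcal/mol; and the 4-cyanophenyl member keeps the lower reaction energy from B3LYP/def2-SVP to B3LYP-D3(BJ)/def2-SVP.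

How often such an estimate holds was counted on some computed cases of the class; for further cases it may hold less often.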